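`COc1cccc(/[CH:2]=[CH:5]\[CH2:4][SiH3:7])c1`

How does the silyl group get from C4 over to C2 in this molecule, and what does the move cost?

That is a good question, so let us begin with what the drawing tells us. Here is the reaction, with the reacting atoms labelled: `COc1cccc(/[CH:2]=[CH:5]\[CH2:4][SiH3:7])c1>>COc1cccc([C@@H:2]([CH:5]=[CH2:4])[SiH3:7])c1`. In the reactant, C2 carries the benzene ring with its methoxy group and is joined by a double bond to C5. C5 links on to C4, a methylene carbon that holds the silyl group, whose silicon is Si7. On the product side, C2 carries the same ring, and also Si7 and a hydrogen, while C5 and C4 make up a vinyl group on C2, with C4 as its methylene end.

As drawn, from left to right, this step is a 1,3-silyl shift of an allylsilane.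

Comparing the two sides, Si7-C2 forms and Si7-C4 breaks. C4-C5 rises to a double bond, and C5-C2 drops to a single bond. The silicon thus ends up on the carbon that holds the ring.

Two conventions will keep the numbers clear as we walk along the path, from the reactant end to the product end. Unless something else is named, an energy here is an electronic energy at B3LYP-D3(BJ)/def2-SVP in the gas phase, and a barrier is counted from the minimum at the reactant end of the path. Also, by bond order is meant the Wiberg bond order in the IAO basis. The path runs in one stage.

Keep your eye on Si7 and its distances to C4 and C2. At 24% of the stretch of the path in which the bonds change the electronic energy at B3LYP-D3(BJ)/def2-SVP in the gas phase is 37.8 kcal/mol above the minimum at the reactant end of the path, with Si7-C2 at 2.59 Å (bond order 0.07), Si7-C4 at 2.14 Å (0.59).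

For the passage of Si7 from C4 to C2, where does the transition state lie? The transition state lies at 45% of the stretch of the path in which the bonds change.

How high is the barrier that Si7 has to pass? The calculation gives a barrier of 47.3 kcal/mol in electronic energy above the minimum at the reactant end of the path at B3LYP-D3(BJ)/def2-SVP in the gas phase. Beside it stands a barrier of 47.5 kcal/mol in electronic energy above the minimum at the reactant end of the path at ωB97M-V/def2-TZVP//B3LYP-D3(BJ)/def2-SVP in the gas phase.

How far have Si7-C2 and Si7-C4 changed at that point? The two forming and breaking bonds have made 49% of their change in bond order at the transition state, on average: by that measure (under 40% early, over 60% late) it is central; where it lies on the way, in per cent of the stretch, is another measure.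

Do Si7-C4 and Si7-C2 change together or one after the other? Along the path Si7-C2 lags behind Si7-C4. In numbers, Si7-C4 reaches half of its change at 31% of the stretch of the path in which the bonds change, while Si7-C2 reaches half of its change at 60% of that stretch.

Now return to Si7 and its two distances to C2 and C4. At 74% of the stretch of the path in which the bonds change the electronic energy at B3LYP-D3(BJ)/def2-SVP in the gas phase is 32.8 kcal/mol above the minimum at the reactant end of the path, with Si7-C2 at 2.09 Å (bond order 0.67), Si7-C4 at 2.70 Å (0.06).

The point at 74% of that stretch is not the path's end: its energy stands 28.8 kcal/mol above the minimum at the product end of the path. The step as a whole has a 4.0 kcal/mol reaction energy in electronic energy between the minima at the two ends of the path at B3LYP-D3(BJ)/def2-SVP in the gas phase.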